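`O=[S:2]1CCC1.Fc1ccc([C:7](=[O:6])[O:8][OH:4])cc1`

Start with the sulfur atom, S2. It sits in a four-membered ring, bonded to two ring carbons, and it already carries one oxygen. Now turn to the partner. A benzene ring bears fluorine at one end and, opposite it, C7. On C7 you find O6, doubly bonded, and O8, singly bonded. O8 is joined to O4, and O4 carries H4. Written out, the reaction runs `O=[S:2]1CCC1.Fc1ccc([C:7](=[O:6])[O:8][OH:4])cc1>>O=[S:2]1(=[O:4])CCC1.Fc1ccc([C:7]([OH:6])=[O:8])cc1`.

What has to change between the two sides? Two bonds form, S2-O4 and H4-O6, and two break, O4-H4 and O4-O8. C7-O6 drops to a single bond, and O8-C7 rises to a double bond. As drawn, from left to right, this step is an oxidation of a sulfoxide to a sulfone by a peracid. The barrier is computed for the neutral sulfoxide and the neutral peracid in the gas phase, so it gives no rate, and this step alone does not show how a sulfoxide compares with its sulfide.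

Where does the geometry come from? The saddle point and the minima on both sides were optimised at B3LYP-D3(BJ)/def2-SVP, and every other level you meet today is a single point on those geometries. You have two questions to keep in mind. What does each of those levels do to the barrier? And how high does each one put it?

What follows is electronic energy at B3LYP-D3(BJ)/def2-SVP in the gas phase, with each barrier counted from the separated molecules, wherever nothing else is named. Take the levels one at a time, beginning with the shifts. For a level with another functional and another basis set, going from B3LYP-D3(BJ)/def2-SVP to B3LYP/6-31G(d)//B3LYP-D3(BJ)/def2-SVP, in electronic energy in the gas phase, raises the barrier, counted from the separated molecules, by 3.9 kcal/mol. For a level that differs from the geometry's own in its basis set alone, going from B3LYP-D3(BJ)/def2-SVP to B3LYP-D3(BJ)/def2-TZVP//B3LYP-D3(BJ)/def2-SVP, in electronic energy in the gas phase, raises the barrier, counted from the separated molecules, by 1.4 kcal/mol. For a level with another functional on the same basis set, going from B3LYP-D3(BJ)/def2-SVP to ωB97X-D/def2-SVP//B3LYP-D3(BJ)/def2-SVP, in electronic energy in the gas phase, raises the barrier, counted from the separated molecules, by 10.4 kcal/mol.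

Now, where do the barriers themselves stand? On the geometries optimised at B3LYP-D3(BJ)/def2-SVP, the saddle point's and those of the minima on both sides, the barrier in electronic energy above the separated molecules in the gas phase comes to 5.3 kcal/mol at B3LYP-D3(BJ)/def2-SVP, 9.2 kcal/mol at B3LYP/6-31G(d), 6.7 kcal/mol at B3LYP-D3(BJ)/def2-TZVP and 15.7 kcal/mol at ωB97X-D/def2-SVP.

And what about the two ends of the path, the energy between the sides of the reaction? You begin from a reaction energy of -51.5 kcal/mol at B3LYP-D3(BJ)/def2-SVP in the gas phase, in electronic energy, between the separate, relaxed molecules of the two sides. Beside it stands a reaction energy of -52.8 kcal/mol at B3LYP/6-31G(d)//B3LYP-D3(BJ)/def2-SVP in the gas phase, in electronic energy, between the separate, relaxed molecules of the two sides. Next comes a reaction energy of -67.9 kcal/mol at B3LYP-D3(BJ)/def2-TZVP//B3LYP-D3(BJ)/def2-SVP in the gas phase, in electronic energy, between the separate, relaxed molecules of the two sides. The remaining level gives a reaction energy of -55.7 kcal/mol at ωB97X-D/def2-SVP//B3LYP-D3(BJ)/def2-SVP in the gas phase, in electronic energy, between the separate, relaxed molecules of the two sides.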